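Let us start with the ring of atoms in which the bonds change, and to see it we write the step out: `FC(F)(F)[C:4]([CH:5]=[CH2:6])=[CH2:7].Clc1ccccc1[CH:9]=[O:1]>>FC(F)(F)[C:4]1=[CH:5][CH2:6][O:1][C@H:9](c2ccccc2Cl)[CH2:7]1`. At the saddle point the reacting atoms form a ring of six atoms, C4, C5, C6, O1, C9 and C7, and the transition state is endo. The step drawn here, read from left to right, is a hetero-Diels-Alder reaction of a diene with a heterodienophile.

We walk around that ring as drawn. The methylene end C7 is bonded to C4, which also carries the trifluoromethyl group, and the methylene end C6 is bonded to C5. In the other molecule, C9 carries the chlorinated aryl ring and a double bond to O1. Two bonds form, C7-C9 and C6-O1. C9-O1 drops to a single bond, C7-C4 and C5-C6 each drop to a single bond, and C4-C5 rises to a double bond.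

The saddle point and the minima on both sides are optimised at B3LYP-D3(BJ)/def2-SVP, and each other level is a single point on those geometries. How high is the barrier for this step? What does each other level give for this same saddle point, and how far does each number stand from that of the geometry's own level?

The level is B3LYP-D3(BJ)/def2-SVP in the gas phase, the energies are given in electronic energy and a barrier is counted from the separated molecules, unless something else is named. Our starting number is a barrier that comes to 15.6 kcal/mol above the separated molecules, in electronic energy at B3LYP-D3(BJ)/def2-SVP in the gas phase.

We take the remaining levels one functional at a time. The first single point brings a barrier that comes to 27.1 kcal/mol above the separated molecules, in electronic energy at B3LYP/6-31G(d)//B3LYP-D3(BJ)/def2-SVP in the gas phase. Its companion on the same functional brings a barrier that comes to 20.4 kcal/mol above the separated molecules, in electronic energy at B3LYP-D3(BJ)/def2-TZVP//B3LYP-D3(BJ)/def2-SVP in the gas phase. The next functional offers a barrier that comes to 13.7 kcal/mol above the separated molecules, in electronic energy at PBE0-D3(BJ)/def2-SVP//B3LYP-D3(BJ)/def2-SVP in the gas phase. The last functional comes with two basis sets, and the first of them offers a barrier that comes to 19.5 kcal/mol above the separated molecules, in electronic energy at ωB97X-D/def2-SVP//B3LYP-D3(BJ)/def2-SVP in the gas phase. The second of them gives a barrier that comes to 21.9 kcal/mol above the separated molecules, in electronic energy at ωB97X-D/6-311+G(d,p)//B3LYP-D3(BJ)/def2-SVP in the gas phase.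

What about the two ends of the step, the separate molecules and the finished ring? We begin again at home, with a reaction energy that comes to -28.4 kcal/mol between the separate, relaxed molecules of the two sides, in electronic energy at B3LYP-D3(BJ)/def2-SVP in the gas phase. The first single point has a reaction energy that comes to -20.7 kcal/mol between the separate, relaxed molecules of the two sides, in electronic energy at B3LYP/6-31G(d)//B3LYP-D3(BJ)/def2-SVP in the gas phase. Its companion has a reaction energy that comes to -21.8 kcal/mol between the separate, relaxed molecules of the two sides, in electronic energy at B3LYP-D3(BJ)/def2-TZVP//B3LYP-D3(BJ)/def2-SVP in the gas phase. The next functional yields a reaction energy that comes to -37.4 kcal/mol between the separate, relaxed molecules of the two sides, in electronic energy at PBE0-D3(BJ)/def2-SVP//B3LYP-D3(BJ)/def2-SVP in the gas phase. The last pair opens with a reaction energy that comes to -34.5 kcal/mol between the separate, relaxed molecules of the two sides, in electronic energy at ωB97X-D/def2-SVP//B3LYP-D3(BJ)/def2-SVP in the gas phase. It closes with a reaction energy that comes to -29.5 kcal/mol between the separate, relaxed molecules of the two sides, in electronic energy at ωB97X-D/6-311+G(d,p)//B3LYP-D3(BJ)/def2-SVP in the gas phase.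

Now we return to the barrier and write each level's shift on the board, in the same order. Set against B3LYP-D3(BJ)/def2-SVP, B3LYP/6-31G(d)//B3LYP-D3(BJ)/def2-SVP raises the barrier, counted from the separated molecules, by 11.5 kcal/mol; both barriers are in electronic energy in the gas phase. For the companion level, set against B3LYP-D3(BJ)/def2-SVP, B3LYP-D3(BJ)/def2-TZVP//B3LYP-D3(BJ)/def2-SVP raises the barrier, counted from the separated molecules, by 4.8 kcal/mol; both barriers are in electronic energy in the gas phase. On to the next functional: set against B3LYP-D3(BJ)/def2-SVP, PBE0-D3(BJ)/def2-SVP//B3LYP-D3(BJ)/def2-SVP lowers the barrier, counted from the separated molecules, by 1.9 kcal/mol; both barriers are in electronic energy in the gas phase. We finish with the last pair. Set against B3LYP-D3(BJ)/def2-SVP, ωB97X-D/def2-SVP//B3LYP-D3(BJ)/def2-SVP raises the barrier, counted from the separated molecules, by 3.9 kcal/mol; both barriers are in electronic energy in the gas phase. And for its second basis set, set against B3LYP-D3(BJ)/def2-SVP, ωB97X-D/6-311+G(d,p)//B3LYP-D3(BJ)/def2-SVP raises the barrier, counted from the separated molecules, by 6.3 kcal/mol; both barriers are in electronic energy in the gas phase.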